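The frontier orbitals open the analysis of the step `C1CC1[C:8]#[N+:3][O-:4].COC(=O)[C:9]#[N:1]>>COC(=O)[c:9]1[o:4][n:3][c:8](C2CC2)[n:1]1`, in which partner A is `[O-:4][N+:3]#[C:8]C1CC1`, which bears N3, O4 and C8, and partner B is `COC(=O)[C:9]#[N:1]`, which bears N1 and C9. The calculation places the HOMO of partner A at -6.5 eV at B3LYP-D3(BJ)/def2-SVP and the LUMO of partner A at 0.4 eV at B3LYP-D3(BJ)/def2-SVP. Its counterparts are the HOMO of partner B at -8.9 eV at B3LYP-D3(BJ)/def2-SVP and the LUMO of partner B at -2.1 eV at B3LYP-D3(BJ)/def2-SVP. Which pairing of an occupied with an empty orbital has the narrower gap? The gap from the HOMO of partner A to the LUMO of partner B at B3LYP-D3(BJ)/def2-SVP, 4.4 eV, is smaller than the gap from the HOMO of partner B to the LUMO of partner A at B3LYP-D3(BJ)/def2-SVP, 9.3 eV.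

As drawn, from left to right, this step is a 1,3-dipolar cycloaddition of a nitrile oxide to a cyano group.

The atoms N3, O4 and C8 make up the nitrile oxide unit of partner A, and N1 and C9 make up the cyano group of partner B. Partner A carries its cyclopropyl group on C8, and partner B carries its ester group on C9. Two bonds form, C8-N1 and O4-C9. The product is a five-membered ring. Three questions are open: how far have these bonds come at the saddle point, which partner gives up electrons, and what does it cost to bring each partner into shape?

Charges are IAO charges and bond orders are Wiberg bond orders in the IAO basis, at B3LYP-D3(BJ)/def2-SVP. At the transition state the reacting atoms form a ring of five atoms, and the structure has a single imaginary frequency of 430i cm-1. The optimised geometry has lengths of 2.01 Å for C8-N1 and 2.17 Å for O4-C9 at the transition state, on the way to C8-N1 measuring 1.38 Å at the product end of the path and O4-C9 measuring 1.34 Å. In terms of bond order, C8-N1 has covered 28% of the way to its product bond order at the transition state, and O4-C9 has covered 20% of the way to its product bond order. For the bonds present in the partners, the same structure has an N3-O4 bond order of 1.34, a C8-N3 bond order of 2.10 and an N1-C9 bond order of 2.56. On average the two forming bonds stand at 24% of their change in bond order, and the saddle point is early.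

The direction of electron flow comes from the charges: partner A has given up 0.07 e of charge at the transition state, and partner B has taken up 0.07 e of charge at the transition state.

The cost of reaching this geometry is the next question. Energies are given in electronic energy at ωB97M-V/def2-TZVP//B3LYP-D3(BJ)/def2-SVP in the gas phase and a barrier is counted from the complex of the two partners, unless something else is named. The electronic distortion energy of partner A at B3LYP-D3(BJ)/def2-SVP in the gas phase, 22.3 kcal/mol, is larger than that of partner B, 2.8 kcal/mol. Set against this cost is an electronic interaction energy of -18.7 kcal/mol between the two distorted partners at the transition state at B3LYP-D3(BJ)/def2-SVP in the gas phase.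

How high is the barrier, and where does the step end? The path has a single stage. The calculation gives a barrier of 17.9 kcal/mol above the complex of the two partners, in electronic energy at ωB97M-V/def2-TZVP//B3LYP-D3(BJ)/def2-SVP in the gas phase. The end of the step lies at a reaction energy that comes to -55.5 kcal/mol between the minima at the two ends of the path, in electronic energy at ωB97M-V/def2-TZVP//B3LYP-D3(BJ)/def2-SVP in the gas phase.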